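Next to the reacting atoms of `CS[C:6]1=[CH:1][C@@H:8]2[C:11](=O)[O:4][C@H:9]1[CH:5]=[C:7]2C(F)(F)F>>O=[C:11]=[O:4].CS[c:6]1[cH:9][cH:5][c:7](C(F)(F)F)[cH:8][cH:1]1` sit a methylthio group on C6, which is bonded to C9, and a trifluoromethyl group on C7, which is bonded to C8. The step drawn here, read from left to right, is a retro-Diels-Alder loss of carbon dioxide from the bicyclic adduct of a 2-pyrone and an alkyne.

What stands on the left? One molecule, `CS[C:6]1=[CH:1][C@@H:8]2[C:11](=O)[O:4][C@H:9]1[CH:5]=[C:7]2C(F)(F)F`. C8 and C9 are its two bridgeheads, each carrying one hydrogen and each a stereocentre. Three bridges of two atoms link them: C1 and C6, joined by a double bond; C7 and C5, joined by a double bond; and C11 and O4, the lactone bridge, with C11 as the carbonyl carbon bonded to C8 and O4 bonded to C9.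

What stands on the right? Two molecules. One is carbon dioxide, `O=[C:11]=[O:4]`, built from C11, O4 and the carbonyl oxygen. The other is `CS[c:6]1[cH:9][cH:5][c:7](C(F)(F)F)[cH:8][cH:1]1`, a benzene ring running C6, C9, C5, C7, C8, C1, with its two groups para to each other.

Which bonds are gone? C8-C11 breaks and C9-O4 breaks, one bond at each bridgehead. These two are the lactone bridge's only links to the ring of six carbons.

Which bonds are new? No pair of atoms that stands apart on the left is bonded on the right. O4-C11, a single bond in the adduct, rises to a double bond. C8-C7, C8-C1, C5-C9 and C9-C6 are single bonds on the left, and each gains double-bond character as a bond of the benzene ring. C7-C5 and C1-C6 are the double bonds of the left side and bonds of that same ring on the right.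

Only the level of the energy changes: the geometries are those of B3LYP-D3(BJ)/def2-SVP; each reaction energy is taken between the separate, relaxed molecules of the two sides; the energies are electronic, in the gas phase.

This step's reaction energy reads -45.1 kcal/mol at M06-2X/def2-TZVP and -42.4 kcal/mol at ωB97M-V/def2-TZVP; that is a shift of +2.7 kcal/mol.

In this class, with 367 steps counted, the median shift is +2.7 kcal/mol, with eight of ten between +2.4 kcal/mol and +3.2 kcal/mol; this step, one of those counted, lies inside that span.

With a further step of this class in hand, add 2.7 kcal/mol to the value at M06-2X/def2-TZVP, and the result estimates its reaction energy at ωB97M-V/def2-TZVP, usually to within 0.5 kcal/mol, that span's farthest reach from its median; that margin is on the change of level alone.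

Worked on this step, -45.1 kcal/mol plus 2.7 kcal/mol makes -42.4 kcal/mol: the value at ωB97M-V/def2-TZVP, to the tenth.

How often such an estimate holds was counted on some computed cases of the class; for further cases it may hold less often.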